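Question: for the step `O=[C:1](O)[O:5]N[C:9](=O)[NH2:6]>>O=[C:1](O)[NH2:6].O=[C:9]1N[O:5]1`, how high is the barrier, how long are the two breaking bonds at the saddle point, and where on the path does the transition state stand?

The forecaster could see the drawn structures, the list of bonds that change, and the level and medium that were asked for; it could see no energy, no length and no bond order. The structures say this much. In the reactant `[NH2:6][C:9](=O)N[O:5][C:1](=O)O` the oxygen O5 links the acid carbon C1 to a nitrogen, and that nitrogen is bonded to the carbonyl carbon C9, which carries the amino nitrogen N6. In the step C1-N6 forms. C9-O5 forms too, and this closes the three-membered ring of `O=[C:9]1N[O:5]1`. C1-O5 breaks, and C9-N6 breaks, which sets free `NC(=O)O`. An amino group and an oxygen trade places between two carbonyl carbons.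

From this the forecaster reasoned that N6 would be a poor nucleophile, since its lone pair should be shared with the carbonyl group at C9. It thought that C1 should be a reluctant target, because its two oxygens would already donate into it. The forecaster argued that O5 would have to leave one carbon and attack the other while the amino group departs. It expected the small ring to be costly and the step to run against the energy. Four bonds changing at once through a tight cycle should, in the forecaster's view, put the barrier above that of an ordinary acyl transfer. The forecaster concluded that the transition state would look like the products, with both breaking bonds stretched. It guessed that the stretched C9-N6 would stay the shorter of the two, because the amide bond should resist breaking until the ring is almost closed.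

Now the calculation, beginning with geometry. At the saddle point the reacting atoms form a ring of four atoms, and the vibrational analysis returns a single imaginary frequency of 352i cm-1. The bond from the acid carbon to oxygen starts from C1-O5 measuring 1.35 Å at the reactant end of the path. The optimised saddle point has C1-O5 measuring 2.06 Å at the transition state. On this distance, the forecast of 1.95 Å for C1-O5 came out 0.11 Å too short, which counts as a hit. The amide bond is next, with C9-N6 measuring 1.36 Å at the reactant end of the path. In the saddle-point structure one finds C9-N6 measuring 1.59 Å at the transition state. The forecast of 1.85 Å for C9-N6 came out 0.26 Å too long. The two forming bonds complete the four-atom ring, with C1-N6 measuring 1.51 Å and C9-O5 measuring 1.77 Å.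

How far has each bond come? A word on terms: by bond order is meant the Wiberg bond order in the IAO basis, by charge the IAO charge, at B3LYP-D3(BJ)/def2-SVP. For the pair at the acid carbon, C1-O5 has covered 79% of the way to its product bond order at the transition state, and C1-N6 has covered 69% of the way to its product bond order. For the pair at the urea carbon, C9-N6 has covered 41% of the way to its product bond order, and C9-O5 has covered 36% of the way to its product bond order. Across the two pairs, C1-O5 is further along than C9-N6 at the transition state, and C1-N6 is further along than C9-O5 at the transition state. As an overall measure, on average the four forming and breaking bonds stand at 56% of their change in bond order at the transition state. As to the place of the saddle point on the path, the blind forecast that the transition state would be late does not hold: this is a central transition state.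

The energies remain. By convention, energies are given in electronic energy at M06-2X/def2-TZVP//B3LYP-D3(BJ)/def2-SVP in the gas phase, unless something else is named, and a barrier is counted from the minimum at the reactant end of the path. Between the two ends the calculation finds a reaction energy in electronic energy between the minima at the two ends of the path at M06-2X/def2-TZVP//B3LYP-D3(BJ)/def2-SVP in the gas phase that comes to 34.8 kcal/mol. The climb to the saddle point is a barrier in electronic energy above the minimum at the reactant end of the path at M06-2X/def2-TZVP//B3LYP-D3(BJ)/def2-SVP in the gas phase that comes to 72.0 kcal/mol. For that height, the blind forecast of 58.0 kcal/mol for the barrier in electronic energy above the minimum at the reactant end of the path at M06-2X/def2-TZVP//B3LYP-D3(BJ)/def2-SVP in the gas phase came out 14.0 kcal/mol too low.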